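Which bonds have to be made and broken here? Take the reaction as drawn, `C=[C:3]=[O:4].C=[C:1]1O[N:6]1C>>C=[C:3]1[O:4][C:1](=C)O[N:6]1C`: N6-C3 forms, C1-O4 forms, N6-C1 breaks, and C3-O4 drops to a single bond. Its class: steps of two public data sets, computed anew, in which bonds between the same elements form, break and change their order in the same pattern.

Now, what are you looking at? One molecule, `C=[C:3]=[O:4]`, is ketene: a methylene carbon double-bonded to C3, and C3 double-bonded to O4. C3 carries two double bonds and no hydrogen, and O4 is bonded to C3 alone.

The other molecule, `C=[C:1]1O[N:6]1C`, is a three-membered ring made of C1, an unlabelled oxygen and N6. What sits on those ring atoms? C1 carries a methylene group outside the ring, joined by a double bond, and N6 carries a methyl group. The ring oxygen carries nothing beyond its two ring bonds, and it stays bonded to C1 and to N6 on both sides of the arrow.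

Where does the small ring open? Between its carbon and its nitrogen, at N6-C1. And what does each end of the ketene unit meet? C3 takes N6 as its new neighbour, and O4 takes C1. At the saddle point the reacting atoms N6, C3, O4 and C1 form a ring of four atoms.

Does anything leave? No: all eight heavy atoms of the two molecules stand in the product, and no bond to hydrogen is among the changes.

What do you have on the right, then? The product `C=[C:1]1[O:4][C:3](=C)[N:6](C)O1` holds a new five-membered ring of C3, O4, C1, the unlabelled oxygen and N6. C3 now bears its methylene group, O4 and N6; C1 bears its methylene group, O4 and the unlabelled oxygen; N6 bears its methyl group, the unlabelled oxygen and C3.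

Gas phase, electronic energies, barriers from the separated molecules; the geometries come from B3LYP-D3(BJ)/def2-SVP. The barrier of this step: 35.4 kcal/mol at M06-2X/def2-TZVP; 35.0 kcal/mol at ωB97M-V/def2-TZVP; the move, -0.4 kcal/mol. Of its class 121 steps are computed alike: for them that move has a median of -1.0 kcal/mol, and eight of ten lie between -2.4 kcal/mol and -0.1 kcal/mol: this step lies inside that span. The barrier at M06-2X/def2-TZVP with the class's median added came within 1.4 kcal/mol of the barrier at ωB97M-V/def2-TZVP in eight of ten or more of these steps: allow for as much on a next step of the class. On this step itself 35.4 kcal/mol with the median added gives 34.4 kcal/mol, 0.6 kcal/mol from the 35.0 kcal/mol at ωB97M-V/def2-TZVP: within that allowance; with nothing added the two barriers lie 0.4 kcal/mol apart; this step is one of the 121 steps counted.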